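Two new bonds have to be made in `C/[C:8](C1CC1)=[S+:5]\[O-:1].N#C[C:7]#[C:4]C#N>>C[C@:8]1(C2CC2)[S:5][O:1][C:4](C#N)=[C:7]1C#N`: C8-C7 and O1-C4. C8-S5 drops to a single bond and C7-C4 drops to a double bond in the same step. C7 and C4 keep one cyano group each, and C8 keeps its methyl group and its cyclopropyl group. The product is a five-membered ring of C8, S5, O1, C4 and C7. As drawn, from left to right, this step is a 1,3-dipolar cycloaddition of a sulfine (a thiocarbonyl oxide) to an alkyne.

How high is the barrier at this one saddle point? From which starting point is that height counted, and what becomes of the number on the same geometries at other levels? What do the continuum media do to it?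

Barriers are counted from the separated molecules; unless something else is named they are given in electronic energy, in the gas phase, at ωB97M-V/def2-TZVP//B3LYP-D3(BJ)/def2-SVP. The calculation finds a barrier of 15.0 kcal/mol in electronic energy above the separated molecules at ωB97M-V/def2-TZVP//B3LYP-D3(BJ)/def2-SVP in the gas phase. The same saddle point also carries a barrier of 20.6 kcal/mol in electronic energy above the complex of the two partners at ωB97M-V/def2-TZVP//B3LYP-D3(BJ)/def2-SVP in the gas phase. Both numbers describe one structure. How far apart do the two zeros lie at the level of the geometries? In the calculation, counted from the complex of the two partners the barrier in electronic energy at B3LYP-D3(BJ)/def2-SVP in the gas phase is 9.0 kcal/mol higher than counted from the separated molecules. One caution: in a basis of this size each partner borrows the other's basis functions once the two are close, which lowers the complex and the transition state by a few kcal/mol against the separated molecules (basis-set superposition).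

The next question varies the method of the energy evaluation alone. What does each method give while the structures stay as they are? On the geometries optimised at B3LYP-D3(BJ)/def2-SVP, the saddle point's and those of the minima on both sides, the barrier in electronic energy above the separated molecules in the gas phase comes to 6.1 kcal/mol at B3LYP-D3(BJ)/def2-SVP, 9.0 kcal/mol at M06-2X/6-311+G(d,p), 7.4 kcal/mol at M06-2X/6-31G(d), 12.6 kcal/mol at PBE0-D3(BJ)/def2-TZVP and 15.0 kcal/mol at ωB97M-V/def2-TZVP. Each of these values can be set beside that of the level that produced the geometries. Set against B3LYP-D3(BJ)/def2-SVP, M06-2X/6-31G(d)//B3LYP-D3(BJ)/def2-SVP raises the barrier, counted from the separated molecules, by 1.3 kcal/mol, both in electronic energy in the gas phase, and set against B3LYP-D3(BJ)/def2-SVP, M06-2X/6-311+G(d,p)//B3LYP-D3(BJ)/def2-SVP raises the barrier, counted from the separated molecules, by 2.9 kcal/mol, both in electronic energy in the gas phase. In the same comparison, set against B3LYP-D3(BJ)/def2-SVP, PBE0-D3(BJ)/def2-TZVP//B3LYP-D3(BJ)/def2-SVP raises the barrier, counted from the separated molecules, by 6.4 kcal/mol, both in electronic energy in the gas phase.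

A final variation concerns the continuum around the molecules, with two media and two models for each. In the calculation, going from the gas phase to a conductor-like polarizable continuum model of acetonitrile at B3LYP-D3(BJ)/def2-SVP, in electronic energy, lowers the barrier, counted from the separated molecules, by 1.1 kcal/mol, and going from the gas phase to the SMD (solvation model based on density) continuum model of acetonitrile at B3LYP-D3(BJ)/def2-SVP, in electronic energy, lowers the barrier, counted from the separated molecules, by 1.4 kcal/mol. Likewise, going from the gas phase to a conductor-like polarizable continuum model of toluene at B3LYP-D3(BJ)/def2-SVP, in electronic energy, moves the barrier, counted from the separated molecules, by 0.6 kcal/mol, which counts as about the same, and going from the gas phase to the SMD (solvation model based on density) continuum model of toluene at B3LYP-D3(BJ)/def2-SVP, in electronic energy, moves the barrier, counted from the separated molecules, by 0.2 kcal/mol, which counts as about the same.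

Where does the step lead once C8-C7 and O1-C4 exist? The path has a reaction energy in electronic energy between the minima at the two ends of the path at B3LYP-D3(BJ)/def2-SVP in the gas phase that comes to -49.2 kcal/mol. The step has a reaction energy in electronic energy between the minima at the two ends of the path at ωB97M-V/def2-TZVP//B3LYP-D3(BJ)/def2-SVP in the gas phase that comes to -47.0 kcal/mol.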